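All the forecaster could see was the drawing of the step, the bonds that change, the level and the medium; no number of the calculation reached it. The step as drawn is `C/[N:9]=[C:1](\C)[O:3][C:5](=O)c1cc(F)cc(F)c1>>C[N:9]([C:1](C)=[O:3])[C:5](=O)c1cc(F)cc(F)c1`. The step drawn here, read from left to right, is a Mumm rearrangement.

What do the structures themselves say? On the left, N9 carries a methyl group and is double-bonded to C1. C1 carries another methyl group and O3, and O3 is joined to the carbonyl carbon C5. C5 in turn bears a benzene ring with two fluorine atoms. On the right, N9 holds three single bonds to carbon: to its methyl group, to C1 and to C5. C1 has become a carbonyl carbon with O3 as its oxygen. So N9-C5 forms and O3-C5 breaks, while C1-O3 rises to a double bond and C1-N9 drops to a single bond. N9 and O3 are both bonded to C1, so the acyl group moves between two neighbours of that carbon.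

How high should the barrier be? The forecaster pictured the acyl group crossing from O3 to N9 through a four-membered cyclic arrangement of N9, C1, O3 and C5. It reasoned that this arrangement would exact a price in energy. It expected the difluorophenyl ring to make C5 a better electrophile. It also thought that N9 would be a reasonably nucleophilic nitrogen with a lone pair able to reach C5. The forecaster reasoned that the barrier should come from the balance of that price against these two aids.

And the transition state? The forecaster thought that the product with two carbonyl groups on N9 should be the more stable side of the step. It concluded that the saddle point should stand near the middle of the path. It pictured C5 passing through a tetrahedral-like arrangement with the bonds to N9 and O3 both partly made. The forecaster expected N9-C5 to be somewhat longer than O3-C5 at that point.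

Now to the calculation, and to the energy of the step. What follows is electronic energy at ωB97M-V/def2-TZVP on geometries from B3LYP-D3(BJ)/def2-SVP in the gas phase wherever nothing else is named, with each barrier counted from the minimum at the reactant end of the path. The step as a whole comes with a reaction energy of -15.2 kcal/mol in electronic energy between the minima at the two ends of the path at ωB97M-V/def2-TZVP//B3LYP-D3(BJ)/def2-SVP in the gas phase. The climb comes out as a barrier in electronic energy above the minimum at the reactant end of the path at ωB97M-V/def2-TZVP//B3LYP-D3(BJ)/def2-SVP in the gas phase that comes to 18.4 kcal/mol. The blind forecast of 26.0 kcal/mol for the barrier in electronic energy above the minimum at the reactant end of the path at ωB97M-V/def2-TZVP//B3LYP-D3(BJ)/def2-SVP in the gas phase came out 7.6 kcal/mol too high.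

What does the saddle point look like? The optimised structure has a single imaginary frequency of 361i cm-1. On the nitrogen side, the optimised geometries give N9-C5 at 1.42 Å at the product end of the path and N9-C5 at 1.84 Å at the transition state. The forecast of 1.85 Å for N9-C5 came out 0.01 Å too long, which counts as a hit. On the oxygen side, the same geometries give O3-C5 at 1.39 Å at the reactant end of the path and O3-C5 at 1.72 Å at the transition state. The forecast of 1.80 Å for O3-C5 came out 0.08 Å too long, which counts as a hit.

Where does the charge go as the acyl group crosses? The bond orders are of Wiberg's kind, in the IAO basis and the charges are IAO charges, at B3LYP-D3(BJ)/def2-SVP. The nitrogen carries a charge of -0.32 e on N9 at the reactant end of the path and a charge of -0.25 e on N9 at the transition state. The oxygen carries a charge of -0.35 e on O3 at the reactant end of the path and a charge of -0.43 e on O3 at the transition state. The migrating carbon carries a charge of 0.53 e on C5 at the reactant end of the path and a charge of 0.49 e on C5 at the transition state.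

How far have the bonds come at the saddle point? The two bonds to C5 stand at a bond order of 0.47 for N9-C5 and a bond order of 0.52 for O3-C5. Around C1, the calculation has a bond order of 1.26 for C1-O3 and a bond order of 1.57 for C1-N9. N9-C5 stands at 43% of its change in bond order, and O3-C5 stands at 45% of its change in bond order. The two forming and breaking bonds have made 44% of their change in bond order on average. O3-C5 and N9-C5 are about equally far along at the transition state. In the motion across the saddle point, N9-C5 makes up 48% of the stretching of the two forming and breaking bonds in the imaginary mode, and O3-C5 makes up 52% of the stretching of the two forming and breaking bonds in the imaginary mode. As to where the transition state stands on the path, the blind forecast that the transition state would be central holds: the saddle point is central.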